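`O=[C:3]1[CH2:8][CH:7]=[C:9](c2ccncc2)[CH2:4][O:6]1`

Look at the ring. You have a six-membered lactone. The carbonyl carbon C3 is bonded to the ring oxygen O6 and to the methylene C8. C8 is joined to C7, C7 carries a double bond to C9, and C9 bears a pyridyl group. The methylene C4 links C9 to O6. What happens to this molecule? Here is the reaction as drawn: `O=[C:3]1[CH2:8][CH:7]=[C:9](c2ccncc2)[CH2:4][O:6]1>>O=[C:3]=[O:6].c1cc([C:9]([CH:7]=[CH2:8])=[CH2:4])ccn1`. As drawn, from left to right, this step is a retro-hetero-Diels-Alder loss of carbon dioxide from a 3,6-dihydro-2-pyranone to a diene.

Which bonds change? C8-C3 and C4-O6 break; C8-C7, C9-C4 and O6-C3 each rise to a double bond; C7-C9 drops to a single bond.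

What should the climb cost? The forecaster pictured one pericyclic motion with no charged intermediates. It reasoned that the barrier would depend on how far the ring must stretch before the new pi bonds begin to pay back. It assumed that this kind of carbon dioxide loss would need strong heating, and it thought that conjugation with the aryl group would trim the barrier.

And the overall balance? The forecaster reasoned that two sigma bonds would be traded for two pi bonds. It thought that the second bond of carbon dioxide would be a very strong one. It expected the diene and carbon dioxide to lie above the lactone in electronic energy, and it thought that the conjugated pyridyl diene would narrow the gap.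

In what follows, barriers are counted from the reactant at its lowest located minimum; unless something else is named they are given in electronic energy, in the gas phase, at ωB97M-V/def2-TZVP//B3LYP-D3(BJ)/def2-SVP. For this saddle point the calculation gives a barrier of 46.1 kcal/mol in electronic energy above the reactant at its lowest located minimum at ωB97M-V/def2-TZVP//B3LYP-D3(BJ)/def2-SVP in the gas phase. The blind forecast of 42.0 kcal/mol for the barrier in electronic energy above the reactant at its lowest located minimum at ωB97M-V/def2-TZVP//B3LYP-D3(BJ)/def2-SVP in the gas phase came out 4.1 kcal/mol too low. Across the step as a whole, you arrive at a reaction energy of 1.8 kcal/mol in electronic energy between the separate, relaxed molecules of the two sides at ωB97M-V/def2-TZVP//B3LYP-D3(BJ)/def2-SVP in the gas phase. On that balance, the blind forecast of 6.0 kcal/mol for the reaction energy in electronic energy between the separate, relaxed molecules of the two sides at ωB97M-V/def2-TZVP//B3LYP-D3(BJ)/def2-SVP in the gas phase came out 4.2 kcal/mol too high.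

Where does the count start? The path offers a second zero, and from there you read a barrier of 46.1 kcal/mol in electronic energy above the minimum at the reactant end of the path at ωB97M-V/def2-TZVP//B3LYP-D3(BJ)/def2-SVP in the gas phase.

What do other levels make of the same structures? The barrier in electronic energy above the reactant at its lowest located minimum in the gas phase, always with the saddle point and the minima on both sides as optimised at B3LYP-D3(BJ)/def2-SVP, comes to 41.2 kcal/mol at B3LYP-D3(BJ)/def2-SVP, 40.8 kcal/mol at B3LYP/6-31G(d), 48.6 kcal/mol at ωB97X-D/def2-SVP, 45.5 kcal/mol at ωB97X-D/def2-TZVP and 46.1 kcal/mol at ωB97M-V/def2-TZVP. Now take the shifts one at a time. Set against B3LYP-D3(BJ)/def2-SVP, B3LYP/6-31G(d)//B3LYP-D3(BJ)/def2-SVP moves the barrier, counted from the reactant at its lowest located minimum, by 0.4 kcal/mol, which counts as about the same, both in electronic energy in the gas phase. Next, set against B3LYP-D3(BJ)/def2-SVP, ωB97X-D/def2-SVP//B3LYP-D3(BJ)/def2-SVP raises the barrier, counted from the reactant at its lowest located minimum, by 7.4 kcal/mol, both in electronic energy in the gas phase. Finally, set against B3LYP-D3(BJ)/def2-SVP, ωB97X-D/def2-TZVP//B3LYP-D3(BJ)/def2-SVP raises the barrier, counted from the reactant at its lowest located minimum, by 4.3 kcal/mol, both in electronic energy in the gas phase.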